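`COC(OC)[C:7]#[N+:9][N-:5]/[CH:1]=[N:8]/C`

One bond to make, C7-N8, and none to break outright: `COC(OC)[C:7]#[N+:9][N-:5]/[CH:1]=[N:8]/C>>COC(OC)[c:7]1[n:8](C)[cH:1][n:5][n:9]1`. The step drawn here, read from left to right, is a ring closure of an N-imidoyl nitrile imine to a 4H-1,2,4-triazole. The reactant, `C/[N:8]=[CH:1]/[N-:5][N+:9]#[C:7]C(OC)OC`, is an open chain of five heavy atoms running C7, N9, N5, C1, N8, with a substituent at each end. C7 carries the dimethoxymethyl group and is triply bonded to N9, which bears the formal positive charge. N9 is singly bonded to N5, which bears the formal negative charge. N5 is singly bonded to C1, a carbon with one hydrogen, and C1 is doubly bonded to N8, which carries the methyl group. The new C7-N8 bond joins the two chain ends into the five-membered ring of `COC(OC)[c:7]1[n:9][n:5][cH:1][n:8]1C`, and both formal charges are gone. Drawn with localised double bonds, the ring has these changes: C7-N9 drops to a double bond, N5-C1 rises to a double bond, and C1-N8 drops to a single bond. C7 now bears N8, N9 and the dimethoxymethyl group; N8 bears C7, C1 and the methyl group. Geometries from B3LYP-D3(BJ)/def2-SVP; on them electronic energies in the gas phase, barriers from the reactant at its lowest located minimum. This step's barrier is 6.9 kcal/mol at B3LYP-D3(BJ)/def2-SVP and 7.0 kcal/mol at B3LYP-D3(BJ)/def2-TZVP: it moves by +0.1 kcal/mol. The median move among 65 steps of its class computed alike is -0.2 kcal/mol; eight of ten moves range from -0.5 kcal/mol to +0.2 kcal/mol: this step lies inside that span. Little comes from the class's median move, -0.2 kcal/mol, so look to the allowance; the barrier at B3LYP-D3(BJ)/def2-TZVP of a next step computed alike is estimated by its barrier at B3LYP-D3(BJ)/def2-SVP with the class's median added, give or take 0.4 kcal/mol: it held in eight of ten or more of these steps. This step's own barriers, 6.9 kcal/mol at B3LYP-D3(BJ)/def2-SVP and 7.0 kcal/mol at B3LYP-D3(BJ)/def2-TZVP, differ by 0.1 kcal/mol; the class's median added gives a sum of 6.7 kcal/mol, 0.3 kcal/mol away: within the allowance; on this step the median added makes the miss larger, not smaller. The 65 steps counted do not include this step.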